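`CC(=O)[N-:4]/[N+:8](C)=[N:6]/C(F)(F)F.FC(F)(F)[C:3]#[CH:7]>>CC(=O)[N:4]1[N:8](C)[N:6](C(F)(F)F)[C:3](C(F)(F)F)=[CH:7]1`

`CC(=O)[N-:4]/[N+:8](C)=[N:6]/C(F)(F)F.Cl[C:3]#[CH:7]>>CC(=O)[N:4]1[N:8](C)[N:6](C(F)(F)F)[C:3](Cl)=[CH:7]1`

Each of the two reactions drawn here, read from left to right, is a 1,3-dipolar cycloaddition of an azimine to an alkyne.

One group separates the two structures: C3 of the alkyne bears a trifluoromethyl group in the trifluoromethyl member and a chlorine atom in the chloro member. Every other atom is common to both. The alkyne in each member is terminal, with C7 carrying a hydrogen atom and joined to C3 by a triple bond. The azimine is the same molecule in both members, built on a chain of three nitrogen atoms. N4, at one end, bears an acetyl group and the formal negative charge. The central atom, N8, bears a methyl group and the formal positive charge. N6, at the other end, bears a trifluoromethyl group and is joined to N8 by a double bond. In both members two bonds form, N6-C3 and N4-C7, and no bond breaks as drawn. N6-N8 drops to a single bond, and C3-C7 drops from a triple to a double bond. The varied group stands directly on a reacting atom: C3 is one end of the new bond N6-C3, and it is the neighbour of C7, one end of the new bond N4-C7. Each product is a neutral five-membered ring, closed in the sequence N4, N8, N6, C3, C7. In the product of the trifluoromethyl member, N6 and C3 each carry a trifluoromethyl group; in that of the chloro member, N6 carries a trifluoromethyl group and C3 the chlorine atom.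

Either member's barrier starts from the separated molecules; the level and the medium stay the same throughout: B3LYP-D3(BJ)/def2-SVP, in the gas phase; both kinds of energy rest on the geometries computed at B3LYP-D3(BJ)/def2-SVP, and the harmonic frequencies are computed there too; two barriers that lie 1.0 kcal/mol or less apart count as too close to call; the free energies are for 298.15 K, each molecule taken as an ideal gas at 1 atm; two freely moving molecules have become one body at the saddle point, which trades translation and rotation for vibration, and the free energy counts this trade where the electronic energy does not.

In electronic energy the barrier is 5.6 kcal/mol for the trifluoromethyl member and 8.2 kcal/mol for the chloro member; the trifluoromethyl member's is the lower by 2.6 kcal/mol.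

For the trifluoromethyl member the barrier in free energy is 19.4 kcal/mol, for the chloro member it is 21.1 kcal/mol: the two lie 1.7 kcal/mol apart, and the trifluoromethyl member has the lower barrier.

The trifluoromethyl member's barrier moves by +13.8 kcal/mol from electronic energy to free energy, the chloro member's by +12.9 kcal/mol; the gap between the two, counted as the chloro member's barrier less the trifluoromethyl member's, changes from +2.6 kcal/mol to +1.7 kcal/mol, by 0.9 kcal/mol.

Over 532 counted pairs, made of 359 reactions of this class, the sizes of the moves have these medians: 13.1 kcal/mol for a barrier, 0.5 kcal/mol for a gap; for eight of ten gaps the move is 1.0 kcal/mol or less; of the 355 pairs whose gap is called in electronic energy, the order is kept in free energy by 315, turned round by 1 and too close to call for 39; this pair is one of those counted.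

When a further pair of the class is taken up, take the gap in electronic energy as the estimate of the gap in free energy, usually to within 1.0 kcal/mol; a barrier by itself moves by 13.1 kcal/mol in the median, at least twice as far as a gap (0.5 kcal/mol); none of these numbers says how accurate the harmonic treatment is.

Worked on this pair: a move of 0.9 kcal/mol, within the 1.0 kcal/mol that eight of ten keep; the trifluoromethyl member has the lower barrier in electronic energy and in free energy alike: the order holds.

How often such an estimate holds was counted on some computed cases of the class; for further cases it may hold less often.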